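You have two bonds to make in `c1ccc([N+:5](=[CH2:3])[O-:1])cc1.N#C[C:6](C#N)=[CH2:2]>>N#C[C:6]1(C#N)[CH2:3][N:5](c2ccccc2)[O:1][CH2:2]1`, and the labels name them: C3-C6 and O1-C2. As drawn, from left to right, this step is a 1,3-dipolar cycloaddition of a nitrone to an alkene.

What do you start from? On the left stands the nitrone, `[CH2:3]=[N+:5]([O-:1])c1ccccc1`. Its C3 is a methylene end, with two hydrogens, joined by a double bond to N5. N5 carries a phenyl ring and the formal positive charge, and O1, bonded to N5, carries the formal negative charge. The other molecule is the alkene, `[CH2:2]=[C:6](C#N)C#N`. One of its carbons, C2, is a methylene end as well; the other, C6, bears two cyano groups.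

Which end meets which? As drawn, C3 bonds to C6, the carbon with the cyano groups, and O1 bonds to the methylene carbon C2.

And what is gone on the product side? No atom leaves its partner here. What is lost is the double bonds: C3-N5 drops to a single bond, and C6-C2 drops to a single bond.

What do you get? The right side is a single molecule, `N#C[C:6]1(C#N)[CH2:2][O:1][N:5](c2ccccc2)[CH2:3]1`, with a ring of five atoms, running C6, C3, N5, O1, C2 and back to C6. The formal charges on N5 and O1 are gone. C6 now has four carbon neighbours: C3, C2 and the carbons of its two cyano groups.

The comparison is of electronic energies in the gas phase; only the level of the energy changes: the geometries are those of B3LYP-D3(BJ)/def2-SVP; each reaction energy is taken between the separate, relaxed molecules of the two sides. This step's reaction energy reads -33.3 kcal/mol at M06-2X/def2-TZVP and -34.5 kcal/mol at ωB97M-V/def2-TZVP, a shift of -1.2 kcal/mol. In this class, with 482 steps counted, the same change of level shifts the reaction energy by -1.6 kcal/mol in the median, by -2.5 kcal/mol to -0.8 kcal/mol in eight of ten; among those counted, this step lies inside that span. For a further step of this class, take 1.6 kcal/mol off the value at M06-2X/def2-TZVP, and the result estimates its reaction energy at ωB97M-V/def2-TZVP, usually to within 0.9 kcal/mol (how far the span above reaches from its median); it is the shift's spread that the margin measures: how near either level comes to the true value is another matter. Worked on this step, -33.3 kcal/mol less 1.6 kcal/mol makes -34.9 kcal/mol, where ωB97M-V/def2-TZVP gives -34.5 kcal/mol; 0.4 kcal/mol apart, inside the margin.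

How often such an estimate holds was counted on some computed cases of the class; for further cases it may hold less often.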